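`O=[C:11]1[C@@H:4]2[C:7](c3ccccc3)=[CH:8][C@H:5]([O:6]1)[CH:9]=[C:10]2Cl`

Phenyl sits on C7 and chlorine on C10, the two ring carbons next to the bridgehead C4, in the reaction as drawn: `O=[C:11]1[C@@H:4]2[C:7](c3ccccc3)=[CH:8][C@H:5]([O:6]1)[CH:9]=[C:10]2Cl>>O=[C:11]=[O:6].Cl[c:10]1[cH:4][c:7](-c2ccccc2)[cH:8][cH:5][cH:9]1`. As drawn, from left to right, this step is a retro-Diels-Alder loss of carbon dioxide from the bicyclic adduct of a 2-pyrone and an alkyne. C4 bears one hydrogen and is bonded to the carbonyl carbon C11. The other bridgehead, C5, bears one hydrogen and the ring oxygen O6, and its neighbours C8 and C9 each carry a hydrogen. Three bridges of two atoms each run between C4 and C5: the C7-C8 double bond, the C10-C9 double bond, and the unit of C11 and O6. C11 also bears the carbonyl oxygen, so this third bridge is a cyclic ester. Two bonds break: C4-C11 and C5-O6. They stand at opposite ends of the ester bridge, and each joins that bridge to a bridgehead. The bridge leaves as carbon dioxide, in which O6-C11 rises to a double bond. The other product has a new benzene ring of six carbons: C4, C7, C8, C5, C9 and C10. In that ring C4 now bears a hydrogen and ring bonds to C7 and C10, and C5 bears a hydrogen and ring bonds to C8 and C9. Chlorine and phenyl stand meta to each other, with C4 between them. Geometries from B3LYP-D3(BJ)/def2-SVP; on them electronic energies in the gas phase, barriers from the reactant at its lowest located minimum. The barrier of this step: 18.3 kcal/mol at M06-2X/def2-TZVP; 17.7 kcal/mol at ωB97M-V/def2-TZVP; the move, -0.6 kcal/mol. That move has a median of -0.4 kcal/mol in its class (357 steps computed alike) and runs from -0.7 kcal/mol to -0.1 kcal/mol in eight of ten: this step lies inside that span. Take the barrier at M06-2X/def2-TZVP of a next step computed alike and add the median of its class; the barrier at ωB97M-V/def2-TZVP should lie within 0.3 kcal/mol of that: of the steps counted, eight of ten or more bear that out. If nothing is added, this step's barrier at M06-2X/def2-TZVP is 0.6 kcal/mol off the one at ωB97M-V/def2-TZVP; the sum with the median, 17.9 kcal/mol, is 0.2 kcal/mol off, within the allowance. The 357 steps counted include this step.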